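`CCC(=O)[C:3]#[N+:6][S-:9].C1COC([C:7]#[N:5])O1`

Two bonds have to be made on this board, C3-N5 and S9-C7, and the drawing marks none as broken: `CCC(=O)[C:3]#[N+:6][S-:9].C1COC([C:7]#[N:5])O1>>CCC(=O)[c:3]1[n:6][s:9][c:7](C2OCCO2)[n:5]1`. The step drawn here, read from left to right, is a 1,3-dipolar cycloaddition of a nitrile sulfide to a cyano group.

Let us take the left side slowly. In `CCC(=O)[C:3]#[N+:6][S-:9]` the carbon C3 carries the carbonyl group, with its ethyl group, and a triple bond to N6. N6 in turn carries S9. We mark the formal charges: plus on N6, minus on S9. In `[N:5]#[C:7]C1OCCO1` the cyano carbon C7 is triple-bonded to N5, and C7 stands on the ring carbon that lies between the two oxygens of a five-membered ring.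

Now the right side. In the drawn product, `CCC(=O)[c:3]1[n:6][s:9][c:7](C2OCCO2)[n:5]1`, we count two five-membered rings, the old one with its two oxygens and a new one. We walk round the new ring with a finger: C3 to N6, N6 to S9, S9 to C7, C7 to N5, and N5 back to C3. The labels fix the orientation: C3 meets the nitrogen N5, and S9 meets the carbon C7. The carbonyl group stays on C3 and the old ring stays on C7.

That is all the drawing gives us, so we write our conventions on the board. The setting, unless another is named: electronic energy, B3LYP-D3(BJ)/def2-SVP, the gas phase, with a barrier measured from the complex of the two partners. By bond order is meant the Wiberg bond order in the IAO basis, by charge the IAO charge. Along the path the bonds change in one stage.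

Where on the path does the transition state lie? 35% of the stretch of the path in which the bonds change lies before the transition state.

How high is that saddle point? The calculation gives a barrier that comes to 11.0 kcal/mol above the complex of the two partners, in electronic energy at B3LYP-D3(BJ)/def2-SVP in the gas phase. Beside it stands a barrier that comes to 12.9 kcal/mol above the complex of the two partners, in electronic energy at ωB97M-V/def2-TZVP//B3LYP-D3(BJ)/def2-SVP in the gas phase.

How far have the two forming bonds come at the transition state? At the transition state the two forming bonds stand, on average, at 21% of their change in bond order; under 40% counts as early and over 60% as late, so it is early; the per cent of the stretch measures something else, the place on the way.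

We walk on along the path, with our eyes on C3 and N5, and on S9 and C7. 49% of the way along the stretch of the path in which the bonds change, the electronic energy at B3LYP-D3(BJ)/def2-SVP in the gas phase lies 8.4 kcal/mol above the complex of the two partners; C3-N5 measures 1.96 Å (bond order 0.47), S9-C7 measures 2.40 Å (0.42).

Then we read C3-N5 and S9-C7 once more. 99% of the way along that stretch, the energy lies at -36.7 kcal/mol; C3-N5 measures 1.41 Å (bond order 1.19), S9-C7 measures 1.84 Å (1.08).

At 99% of that stretch the path is not yet at its end: the energy there lies 7.5 kcal/mol above the minimum at the product end of the path. Overall the calculation finds a -44.2 kcal/mol reaction energy between the minima at the two ends of the path, in electronic energy at B3LYP-D3(BJ)/def2-SVP in the gas phase. On the same geometries the more reliable ωB97M-V/def2-TZVP gives this step a reaction energy of -52.7 kcal/mol.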